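`F/[CH:2]=[CH:5]/[O:4][CH2:6][C:3]#[CH:7]>>F[C@@H:2]([CH:7]=[C:3]=[CH2:6])[CH:5]=[O:4]`

`CCOC(=O)/[CH:2]=[CH:5]/[O:4][CH2:6][C:3]#[CH:7]>>CCOC(=O)[C@H:2]([CH:7]=[C:3]=[CH2:6])[CH:5]=[O:4]`

Read from left to right, both reactions drawn here are of one class: each is a propargyl Claisen-type [3,3]-sigmatropic rearrangement to an allene.

Both reactants share one core: a vinyl ether in which C5 is double-bonded to C2 and single-bonded to O4, while O4 also carries the methylene carbon C6 of a propargyl unit. C6 is joined to C3, the inner carbon of the terminal alkyne C3-C7. In each reaction, C2-C7 forms as a new carbon-carbon bond and O4-C6 breaks. At the transition state, the reacting atoms form a ring of six atoms. C2-C5 drops to a single bond, and C5-O4 rises to a double bond, giving an aldehyde at C5. C6-C3 rises to a double bond and C3-C7 is drawn as a double bond in the product, so C7, C3 and C6 make up an allene with a methylene end at C6. The one changed group stands on C2: a fluorine atom in the fluoro member, and in the ethoxycarbonyl member an ester group attached through its carbonyl carbon. It therefore sits directly on an atom that gains a bond. The fluoro member's product has fluorine, the aldehyde carbon and the allene on C2; the ethoxycarbonyl member's product has the ester group in place of that fluorine.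

A barrier means, for both members, the height above the reactant at its lowest located minimum; which barrier is the lower is said only for gaps over 1.0 kcal/mol; no structure is optimised anew for either level: the geometries are those of B3LYP-D3(BJ)/def2-SVP; every barrier below is an electronic energy in the gas phase.

The barriers at B3LYP/def2-SVP are 26.1 kcal/mol for the fluoro member and 32.6 kcal/mol for the ethoxycarbonyl member; between the two lies a gap of 6.5 kcal/mol, the fluoro member being the lower.

At B3LYP-D3(BJ)/def2-SVP the calculation gives 24.1 kcal/mol for the fluoro member and 30.2 kcal/mol for the ethoxycarbonyl member; the fluoro member's is the lower by 6.1 kcal/mol.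

The change from B3LYP/def2-SVP to B3LYP-D3(BJ)/def2-SVP moves the fluoro member's barrier by -2.0 kcal/mol and the ethoxycarbonyl member's by -2.4 kcal/mol; the gap, the ethoxycarbonyl member's barrier less the fluoro member's, goes from +6.5 kcal/mol to +6.1 kcal/mol: a move of 0.4 kcal/mol.

With 79 pairs of 54 reactions of this class counted, the sizes of the moves have these medians: 2.8 kcal/mol for a barrier, 0.6 kcal/mol for a gap; for eight of ten gaps the move is 0.9 kcal/mol or less; 65 of the pairs have a gap that is called at B3LYP/def2-SVP: at B3LYP-D3(BJ)/def2-SVP the order is kept in 59 of these, turned round in none and too close to call in 6; the count holds this pair too.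

Where a further pair of the class comes in, the gap at B3LYP-D3(BJ)/def2-SVP is usually found within 0.9 kcal/mol of the gap at B3LYP/def2-SVP; the barriers themselves move at least twice as far: 2.8 kcal/mol in the median against 0.6 kcal/mol; how true either level is lies outside these numbers.

This pair's gap moves by 0.4 kcal/mol, within the 0.9 kcal/mol that eight of ten keep; the order of the two holds, with the fluoro member the lower at B3LYP/def2-SVP as at B3LYP-D3(BJ)/def2-SVP.

How often such an estimate holds was counted on some computed cases of the class; for further cases it may hold less often.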